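The reactant side as drawn is a single molecule, `C/[N:5]=[C:7](\N)[C@@:1](C)(O)[C:8]#N`: an amidine with a methyl group on its imine nitrogen and a free amino group, joined to a quaternary carbon that carries a methyl group, a hydroxyl group and a cyano group. In the product, `C[N:5]([C:8]#N)/[C:7](N)=[C:1](\C)O`, the cyano group sits on nitrogen and an enol double bond has appeared. N5-C8 forms and C1-C8 breaks, through a ring of four reacting atoms.

The Wiberg bond orders (IAO basis, at B3LYP-D3(BJ)/def2-SVP) of the bonds that change, each at the reactant end of the path, at the transition state and at the product end: N5-C8 0.01, 0.89, 1.20; C1-C8 0.99, 0.46, 0.01; C1-C7 0.91, 1.09, 1.66; C7-N5 1.75, 1.35, 0.99.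

The cyano carbon C8 is the atom common to both of these bonds, and in the calculation among the bonds that form or break the one furthest along at the transition state is N5-C8, which forms, at 74% of its change in bond order; the one least far along is C1-C8, which breaks, at 53%. A synchronicity of 1 would mean that the bonds that form or break (N5-C8 and C1-C8) have all gone through the same share of their change in bond order at the transition state; it is 0.84, and the bonds that only change their order are not counted in it.

In e, and once more in the order reactant end of the path, transition state, product end, the labelled atoms bear these IAO charges, at B3LYP-D3(BJ)/def2-SVP: C8 0.10, 0.11, 0.19; C1 0.20, 0.07, 0.14; C7 0.26, 0.27, 0.13; N5 -0.37, -0.13, -0.18.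

C1 is the quaternary carbon that bears the hydroxyl and methyl groups and that the cyano group leaves; the largest shift toward negative charge among the labelled atoms on the way to the transition state is C1's: 0.13 e. N5 is the imine nitrogen with the methyl group on it, the atom that receives the cyano carbon; the largest shift toward positive charge among the labelled atoms on the way to the transition state is N5's: 0.24 e. Reactant end of the path, transition state, product end: in that order, the sum of the Wiberg orders of the changing bonds that end at one atom: C1 (C1-C8 and C1-C7): 1.90, 1.55, 1.67, the transition state's the lowest of the three; N5 (N5-C8 and C7-N5): 1.76, 2.24, 2.19, the transition state's neither the lowest nor the highest of the three by as much as 0.10.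

For this move of the cyano group from carbon to nitrogen across the amidine carbon, the computed path has a barrier of 61.4 kcal/mol in electronic energy above the minimum at the reactant end of the path at ωB97M-V/def2-TZVP//B3LYP-D3(BJ)/def2-SVP in the gas phase.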